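`c1ccc(-[n:2]2[n:8][n:7][c:6](-c3ccoc3)[n:9]2)cc1`

A phenyl ring sits on N2 and a furan ring sits on C6 in the reaction as drawn, `c1ccc(-[n:2]2[n:8][n:7][c:6](-c3ccoc3)[n:9]2)cc1>>c1ccc([N-:2][N+:9]#[C:6]c2ccoc2)cc1.[N:8]#[N:7]`. The furan is joined through a ring carbon that has no bond to the furan oxygen. The step drawn here, read from left to right, is a loss of dinitrogen from a 2,5-disubstituted tetrazole to a nitrile imine.

What does the reactant ring hold? The tetrazole `c1ccc(-[n:2]2[n:8][n:7][c:6](-c3ccoc3)[n:9]2)cc1` is a ring of five atoms, four nitrogens and one carbon. Going round it from the nitrogen that bears the phenyl ring, the atoms run N2, N8, N7, C6, N9 and back to N2. N8, N7 and N9 carry no substituent. Between the two substituted atoms lies N9 on one path round the ring, and N8 and N7 on the other.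

Which bonds break? Two do: C6-N7 breaks and N2-N8 breaks. These are the two ring bonds that tie the pair N8 and N7 to the remaining ring atoms. No new bond joins two atoms that were apart in the ring.

What departs? N8 and N7 stay bonded to each other and depart as dinitrogen, `[N:8]#[N:7]`, where N8-N7 is drawn as a triple bond and neither atom bears anything else.

What is new in the organic product? In `[C:6](#[N+:9][N-:2]c1ccccc1)c1ccoc1` the tetrazole ring is gone, and C6-N9 is drawn as a triple bond. N9 now bears a formal positive charge, and N2 bears a formal negative charge beside its phenyl ring. An open chain of C6, N9 and N2 now links the furan ring and the phenyl ring.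

Counted from the reactant at its lowest located minimum: electronic energies, gas phase, geometries from B3LYP-D3(BJ)/def2-SVP throughout. This step's barrier is 45.9 kcal/mol at M06-2X/def2-TZVP and 47.4 kcal/mol at ωB97M-V/def2-TZVP: it moves by +1.5 kcal/mol. The 125 steps of its class computed alike show +1.2 kcal/mol in the median for that change, eight of ten between +0.7 kcal/mol and +1.9 kcal/mol: this step lies inside that span. The barrier at M06-2X/def2-TZVP with the class's median added came within 0.7 kcal/mol of the barrier at ωB97M-V/def2-TZVP in eight of ten or more of these steps: allow for as much on a next step of the class. Tried on this step: 47.1 kcal/mol expected, 47.4 kcal/mol found at ωB97M-V/def2-TZVP: off by 0.3 kcal/mol, inside the allowance.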